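Student: How high is the barrier when these two molecules close a ring, and what does the transition state look like?

Tutor: Let us begin where a forecaster began who saw only the drawn structures. The forecaster reasoned that the carbon end of the diazo unit, carrying both an ester group and a cyano group, would be electron-poor. It reasoned that the alkene, with its own cyano group, would be electron-poor as well. With both molecules deactivated toward each other, the forecaster expected a barrier on the high side for this type of ring closure. The forecaster thought that leaving the complex would add to the intrinsic cost. For the geometry, the forecaster argued that the new carbon-carbon bond should be the longer of the two forming bonds at the saddle point, and it reasoned that the substituted carbon atoms at both its ends would push that distance out. The forecaster assumed that the nitrogen end would keep a good share of nucleophilic character, so that the new nitrogen-carbon bond should be the shorter one. Finally, the forecaster judged that the reaction would release much energy, and it inferred that the transition state should sit early.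

Now to the structures themselves and then to the calculation. The whole reaction is `COC(=O)[C:6](C#N)=[N+:2]=[N-:7].N#C[CH:8]=[CH2:9]>>COC(=O)[C@:6]1(C#N)[N:2]=[N:7][CH2:9][C@H:8]1C#N`. To fix the names, partner A is `COC(=O)[C:6](C#N)=[N+:2]=[N-:7]`, which bears N2, C6 and N7, and partner B is `[CH2:9]=[CH:8]C#N`, which bears C8 and C9. Reading the drawing, C6-C8 forms and N7-C9 forms, and that gives a five-membered ring in the product `COC(=O)[C@:6]1(C#N)[N:2]=[N:7][CH2:9][C@H:8]1C#N`. C8-C9 and N2-C6 each drop to a single bond in the drawing. The reacting atoms make a ring of five atoms at the saddle point, with the ester carbonyl group s-cis to the reacting N2-C6 double bond, and the path runs in one stage.

Where do the forming bonds stand at the top? The optimised saddle point has C6-C8 at 2.30 Å at the transition state. On that distance, the forecast of 2.45 Å for C6-C8 was 0.15 Å too long, which counts as a hit. For the other contact the same structure shows N7-C9 at 1.97 Å. The forecast of 2.15 Å for N7-C9 was 0.18 Å too long. For scale, the finished ring has C6-C8 at 1.55 Å at the product end of the path and N7-C9 at 1.47 Å.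

Lengths are one measure of progress, and bond orders are another. A word on definitions: the charges are IAO charges and the bond orders are of Wiberg's kind, in the IAO basis, at B3LYP-D3(BJ)/def2-SVP. By this measure, C6-C8 has covered 33% of the way to its product bond order at the transition state, and N7-C9 has covered 48% of the way to its product bond order. Averaging is also done for us: on average the two forming bonds stand at 41% of their change in bond order. As to the place of the saddle point along the path, the blind forecast that the transition state would be early does not hold: this is a central transition state.

What does each molecule pay to reach that shape? Here energies come in, and the convention is this: barriers are counted from the complex of the two partners; unless something else is named they are given in electronic energy, in the gas phase, at ωB97M-V/def2-TZVP//B3LYP-D3(BJ)/def2-SVP. The split of the climb from the separated molecules reads as follows: the 26.3 kcal/mol of electronic energy to distort partner A, the 9.8 kcal/mol of electronic energy to distort partner B and the electronic interaction energy of -18.7 kcal/mol between them add up to the barrier of 17.4 kcal/mol in electronic energy above the separated molecules at B3LYP-D3(BJ)/def2-SVP in the gas phase. Across the whole path the computation finds a -17.0 kcal/mol reaction energy in electronic energy between the minima at the two ends of the path at ωB97M-V/def2-TZVP//B3LYP-D3(BJ)/def2-SVP in the gas phase.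

That leaves your question about the height. Starting from the complex, the reaction faces a barrier in electronic energy above the complex of the two partners at ωB97M-V/def2-TZVP//B3LYP-D3(BJ)/def2-SVP in the gas phase that comes to 28.9 kcal/mol. Regarding that height, the blind forecast of 17.5 kcal/mol for the barrier in electronic energy above the complex of the two partners at ωB97M-V/def2-TZVP//B3LYP-D3(BJ)/def2-SVP in the gas phase was 11.4 kcal/mol too low.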